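`COC(=O)C[N+:7]([B-:2](F)(F)[CH2:8][CH:6]=[CH2:5])=[CH2:9]`

One group on N7 is the whole difference between these two reactants: `[CH2:5]=[CH:6][CH2:8][B-:2](F)(F)[N+:7](=[CH2:9])CC(=O)OC` has a (methoxycarbonyl)methyl group there, a methylene carrying an ester, and `[CH2:5]=[CH:6][CH2:8][B-:2](F)(F)[N+:7](=[CH2:9])C1CCCC1` has a cyclopentyl group, a five-membered carbon ring joined through one ring carbon. Everything else is shared. N7 is doubly bonded to the methylene C9 and carries a formal plus charge, and B2 bears two fluorines, a formal minus charge and the allyl chain C8, C6, C5.

Drawn out for the (methoxycarbonyl)methyl member, the step is `COC(=O)C[N+:7]([B-:2](F)(F)[CH2:8][CH:6]=[CH2:5])=[CH2:9]>>COC(=O)C[N:7]([B:2](F)F)[CH2:9][CH2:5][CH:6]=[CH2:8]`. Reading across that arrow, C5-C9 forms and C8-B2 breaks, C6-C8 rises to a double bond, C5-C6 drops to a single bond and N7-C9 drops to a single bond. The chain leaves boron and ends up on C9, held by C5, with its double bond now at the C8 end. Counting round the path, B2, C8, C6, C5, C9 and N7 make up a ring of six atoms. The varied group is attached to N7, a member of that ring, and N7 is next to both C9, where the new bond forms, and B2, where the old one breaks.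

What does swapping one group for the other do to the barrier? What happens at the transition state? And where does the step end?

For the energies that come next, unless something else is named, an energy here is an electronic energy at ωB97M-V/def2-TZVP on geometries from B3LYP-D3(BJ)/def2-SVP in the gas phase and a barrier is counted from the reactant at its lowest located minimum. In the calculation, from the (methoxycarbonyl)methyl member to the cyclopentyl member the barrier in electronic energy above the reactant at its lowest located minimum at ωB97M-V/def2-TZVP//B3LYP-D3(BJ)/def2-SVP in the gas phase goes up by 2.9 kcal/mol, from 7.1 kcal/mol to 10.0 kcal/mol.

Now each member's saddle point. In each, the reacting atoms form a ring of six atoms in a chair. To judge the bonds there, note that the bond orders are of Wiberg's kind, in the IAO basis, at B3LYP-D3(BJ)/def2-SVP. The transition state is early in both members.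

C9 is bonded to N7, and the group stands on N7. The bond to ask about next is C5-C9: how much of its change has it made in each member? B2 is bonded to N7 as well. How much of its change has C8-B2 made, and how evenly do the two bonds move? The two members are about the same in the mean share of their change in bond order that the two forming and breaking bonds have made, the share of its change in bond order that C5-C9 has made, the share of its change in bond order that C8-B2 has made and the synchronicity, all at the transition state.

That leaves the product side, where the chain sits on C9 and boron holds two fluorines and N7. For the end of the step, the reaction energy in electronic energy between the reactant and the product, each at its lowest located minimum at ωB97M-V/def2-TZVP//B3LYP-D3(BJ)/def2-SVP in the gas phase for the cyclopentyl member, -23.4 kcal/mol, is higher than that for the (methoxycarbonyl)methyl member, -27.0 kcal/mol.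

The calculation that made the geometries carries its own barriers, and there the barrier in electronic energy above the reactant at its lowest located minimum at B3LYP-D3(BJ)/def2-SVP in the gas phase for the (methoxycarbonyl)methyl member, 4.4 kcal/mol, is lower than that for the cyclopentyl member, 6.8 kcal/mol.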